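In `COC(=O)C[C:7]#[N+:3][S-:1].c1cc([C:6]#[CH:5])co1>>COC(=O)C[c:7]1[n:3][s:1][c:6](-c2ccoc2)[cH:5]1`, C7 carries a methylene group that leads on to a methyl ester, and C7 is triple-bonded to N3, which is joined to S1. N3 bears the formal positive charge and S1 the formal negative one. On the other molecule, C6 carries a furan ring, while C5 is the terminal carbon and bears one hydrogen. The step drawn here, read from left to right, is a 1,3-dipolar cycloaddition of a nitrile sulfide to an alkyne. Partner A is `COC(=O)C[C:7]#[N+:3][S-:1]`, which bears S1, N3 and C7, and partner B is `[CH:5]#[C:6]c1ccoc1`, which bears C5 and C6. Two bonds form, C7-C5 and S1-C6. The product carries a five-membered ring built from one sulfur, one nitrogen and three carbons. In that product C7 keeps the methylene group, C6 keeps the furan ring and C5 keeps its hydrogen.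

The forecaster reasoned that the dipole would be electrophilic at carbon and nucleophilic at sulfur. It expected the furan ring on C6 to make C5 the nucleophilic end of the alkyne. From the structures one would then expect the main contact to be the one between C7 and C5, so that bond should be further along than S1-C6. The forecaster pictured the diffuse sulfur reaching toward C6 from further out. The sulfur-carbon contact should therefore be considerably longer than the carbon-carbon one. The forecaster judged the dipole to be unstable and the alkyne a good partner for it, and it expected the furan ring to ease the climb further. Counting from the complex should add the stabilisation that would have to be given back.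

Now the geometry of the saddle point. The optimised structure has C7-C5 at 2.24 Å and S1-C6 at 2.96 Å at the transition state. The forecast of 2.15 Å for C7-C5 was 0.09 Å too short, which counts as a hit. For the sulfur end, the forecast of 2.60 Å for S1-C6 was 0.36 Å too short. The closed ring has a C7-C5 distance of 1.43 Å at the product end of the path and an S1-C6 distance of 1.74 Å.

How far has each bond come? Charges are IAO charges and bond orders are Wiberg bond orders in the IAO basis, at B3LYP-D3(BJ)/def2-SVP. The saddle point carries a C7-C5 bond order of 0.24 at the transition state and an S1-C6 bond order of 0.18. The triple bonds of the partners stand at a C7-N3 bond order of 2.21 and a C5-C6 bond order of 2.56. C7-C5 has made 19% of its change in bond order, and S1-C6 has made 15% of its change in bond order. As for the balance between the two forming bonds, the blind forecast that C7-C5 would be further along than S1-C6 at the transition state stays open: the calculation does not settle it. The two forming bonds have made 17% of their change in bond order on average at the transition state. The saddle point is early, and the path runs in one stage.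

How high is the climb to this point? What follows is electronic energy at B3LYP-D3(BJ)/def2-TZVP on geometries from B3LYP-D3(BJ)/def2-SVP in the gas phase wherever nothing else is named, with each barrier counted from the complex of the two partners. The calculation gives a barrier of 15.6 kcal/mol in electronic energy above the complex of the two partners at B3LYP-D3(BJ)/def2-TZVP//B3LYP-D3(BJ)/def2-SVP in the gas phase. The blind forecast of 12.0 kcal/mol for the barrier in electronic energy above the complex of the two partners at B3LYP-D3(BJ)/def2-TZVP//B3LYP-D3(BJ)/def2-SVP in the gas phase was 3.6 kcal/mol too low.

What does it cost to bend each partner into shape? The electronic distortion energy of partner A at B3LYP-D3(BJ)/def2-SVP in the gas phase, 12.8 kcal/mol, is larger than that of partner B, 7.5 kcal/mol. The 12.8 kcal/mol of electronic energy to distort partner A, the 7.5 kcal/mol of electronic energy to distort partner B and the electronic interaction energy of -15.1 kcal/mol between them add up to the barrier of 5.2 kcal/mol in electronic energy above the separated molecules at B3LYP-D3(BJ)/def2-SVP in the gas phase. The step ends with a reaction energy in electronic energy between the minima at the two ends of the path at B3LYP-D3(BJ)/def2-TZVP//B3LYP-D3(BJ)/def2-SVP in the gas phase that comes to -73.7 kcal/mol.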